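The forecaster thought first of an electron-poor ring meeting an electron-rich alkyne in the reaction `FC(F)(F)c1ccc(-[c:4]2[n:5][n:6][cH:10][n:3][n:2]2)cc1.CO[C:11]#[CH:8]>>CO[C:11]1=[CH:8][C@@H:10]2[N:6]=[N:5][C@@:4]1(c1ccc(C(F)(F)F)cc1)[N:2]=[N:3]2`. As drawn, from left to right, this step is a Diels-Alder reaction of an azine with an alkyne. Partner A is `FC(F)(F)c1ccc(-[c:4]2[n:5][n:6][cH:10][n:3][n:2]2)cc1`, which bears N2, N3, C4, N5, N6 and C10, and partner B is `[CH:8]#[C:11]OC`, which bears C8 and C11. The six-membered ring of partner A holds four nitrogen atoms and two carbons, and those carbons, C4 and C10, stand opposite each other. C4 carries the aryl ring with its trifluoromethyl group, while C10 carries a hydrogen. In partner B, C11 carries the methoxy group and C8 the terminal hydrogen. Two bonds form, C4-C11 and C10-C8. The product is a bicycle in which the two alkyne carbons span the ring, with N2-N3, N5-N6 and C11-C8 all drawn as double bonds.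

The forecaster reasoned that the methoxy group would push electron density onto C8 and make it the nucleophilic end of the alkyne. It judged C10 to be the more electrophilic and more accessible ring carbon. The forecaster expected the aryl ring on C4 to delay bond formation there. C10-C8 should therefore be the shorter of the two forming bonds at the transition state, and C4-C11 should lag behind it. The forecaster assigned each forming bond a length of its own. The forecaster argued that the aryl group should lower the acceptor orbital of the ring and that the methoxy group should raise the donor orbital of the alkyne. The forecaster thought the orbital gap would be favourable for that reason. It reasoned that the stiffness of an alkyne and the entropy lost in bringing two molecules together should add a free-energy penalty. The forecaster concluded with one figure for the free-energy barrier. The forecaster reasoned that a strongly exergonic step should reach its transition state early, with both forming bonds still long.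

Turning to the optimised saddle point, the calculation has C4-C11 at 2.62 Å at the transition state; the forecast of 2.60 Å for C4-C11 is 0.02 Å shorter than the calculated value and counts as a hit. At the opposite ring carbon the same structure has C10-C8 at 1.94 Å, and the forecast of 2.15 Å for C10-C8 is 0.21 Å longer than the calculated value. For scale, the geometry shows C4-C11 at 1.51 Å at the product end of the path and C10-C8 at 1.48 Å.

The charges are IAO charges and the bond orders are of Wiberg's kind, in the IAO basis, at B3LYP-D3(BJ)/def2-SVP. The bond order of C4-C11 at the transition state, 0.14, is smaller than that of C10-C8, 0.47. In terms of progress, C4-C11 has made 14% of its change in bond order at the transition state, and C10-C8 has made 44% of its change in bond order. Across the pair, on average the two forming bonds stand at 29% of their change in bond order, and the calculation gives a synchronicity of 0.48 at the transition state. The blind forecast that the transition state would be early holds: this is an early transition state. Within the ring the computed values include an N2-N3 bond order of 1.57 at the transition state and an N5-N6 bond order of 1.58. The pair of alkyne carbons has a C11-C8 bond order of 2.31.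

Now the energy. Unless something else is named, an energy here is a free energy (harmonic, 1 M) at ωB97M-V/def2-TZVP on geometries from B3LYP-D3(BJ)/def2-SVP in the gas phase and a barrier is counted from the separated molecules. Among the frontier orbitals, the gap from the HOMO of partner B to the LUMO of partner A at B3LYP-D3(BJ)/def2-SVP, 3.4 eV, is smaller than the gap from the HOMO of partner A to the LUMO of partner B at B3LYP-D3(BJ)/def2-SVP, 8.1 eV. The 19.4 kcal/mol of electronic energy to distort partner A, the 10.6 kcal/mol of electronic energy to distort partner B and the electronic interaction energy of -20.2 kcal/mol between them add up to the barrier of 9.8 kcal/mol in electronic energy above the separated molecules at B3LYP-D3(BJ)/def2-SVP in the gas phase. Of the two distortions, the electronic distortion energy of partner B at B3LYP-D3(BJ)/def2-SVP in the gas phase, 10.6 kcal/mol, is smaller than that of partner A, 19.4 kcal/mol. Over the whole step the calculation finds a reaction energy of -31.4 kcal/mol at ωB97M-V/def2-TZVP//B3LYP-D3(BJ)/def2-SVP in the gas phase, in free energy (harmonic, 1 M), between the separate, relaxed molecules of the two sides. The climb to the transition state comes out as a barrier of 28.5 kcal/mol at ωB97M-V/def2-TZVP//B3LYP-D3(BJ)/def2-SVP in the gas phase, in free energy (harmonic, 1 M), above the separated molecules. The blind forecast of 26.0 kcal/mol for the barrier in free energy (harmonic, 1 M) above the separated molecules at ωB97M-V/def2-TZVP//B3LYP-D3(BJ)/def2-SVP in the gas phase lies 2.5 kcal/mol under the calculated value.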